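What can be read off the drawing before any energy is known? In `Br[c:9]1o[cH:5][cH:6][cH:7]1` a bromine atom sits on C9, and C9 and C5 both flank the ring oxygen. In `O=C/[CH:2]=[CH:3]/C(F)(F)F` the aldehyde group is attached to C2 and the trifluoromethyl group to C3. The product `O=C[C@H:2]1[C@@:9]2(Br)O[C@H:5]([CH:6]=[CH:7]2)[C@@H:3]1C(F)(F)F` tells which bonds are new: C9-C2 forms and C5-C3 forms. C7-C6 rises to a double bond, while C9-C7 drops to a single bond, C6-C5 drops to a single bond and C2-C3 drops to a single bond. The reacting atoms make a ring of six atoms at the saddle point, in the exo shape with the enal s-cis.

How high should the climb be? The forecaster reasoned that the furan gives up the special stability of its ring on the way, so the barrier would exceed that of a carbocyclic diene. It reasoned that the aldehyde and trifluoromethyl groups make the double bond electron-poor, which should bring the barrier down again. For the reaction energy the forecaster expected a clearly negative value, because two sigma bonds replace two pi bonds, and it expected the lost ring stability and the oxygen bridge to temper it.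

Before a number means anything its convention has to be known: what follows is electronic energy at ωB97M-V/def2-TZVP on geometries from B3LYP-D3(BJ)/def2-SVP in the gas phase wherever nothing else is named, with each barrier counted from the separated molecules. On those terms the saddle point shows a barrier in electronic energy above the separated molecules at ωB97M-V/def2-TZVP//B3LYP-D3(BJ)/def2-SVP in the gas phase that comes to 15.6 kcal/mol. The blind forecast of 22.0 kcal/mol for the barrier in electronic energy above the separated molecules at ωB97M-V/def2-TZVP//B3LYP-D3(BJ)/def2-SVP in the gas phase came out 6.4 kcal/mol too high. The two sides of the step are joined by a -17.5 kcal/mol reaction energy in electronic energy between the separate, relaxed molecules of the two sides at ωB97M-V/def2-TZVP//B3LYP-D3(BJ)/def2-SVP in the gas phase. On that quantity, the blind forecast of -15.0 kcal/mol for the reaction energy in electronic energy between the separate, relaxed molecules of the two sides at ωB97M-V/def2-TZVP//B3LYP-D3(BJ)/def2-SVP in the gas phase came out 2.5 kcal/mol too high.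

From where else can the count start? The two partners form a complex, and from it the calculation finds a barrier in electronic energy above the complex of the two partners at ωB97M-V/def2-TZVP//B3LYP-D3(BJ)/def2-SVP in the gas phase that comes to 20.9 kcal/mol. What does the geometry's own level say about the two zeros? There, counted from the complex of the two partners the barrier in electronic energy at B3LYP-D3(BJ)/def2-SVP in the gas phase is 8.1 kcal/mol higher than counted from the separated molecules. Keep basis-set superposition in mind: with a double-zeta basis, partners that sit close use each other's basis functions, so the complex and the saddle point both come out a few kcal/mol too low relative to the separated molecules.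

What do other levels make of the same geometries? Side by side, keeping the structures of the saddle point and of the minima on both sides as B3LYP-D3(BJ)/def2-SVP gave them, the barrier in electronic energy above the separated molecules in the gas phase is 10.2 kcal/mol at B3LYP-D3(BJ)/def2-SVP, 20.3 kcal/mol at B3LYP/6-31G(d), 9.9 kcal/mol at B3LYP-D3(BJ)/6-31G(d), 11.5 kcal/mol at PBE0-D3(BJ)/def2-TZVP and 15.6 kcal/mol at ωB97M-V/def2-TZVP. As for the shifts, set against B3LYP-D3(BJ)/def2-SVP, B3LYP/6-31G(d)//B3LYP-D3(BJ)/def2-SVP raises the barrier, counted from the separated molecules, by 10.1 kcal/mol, both in electronic energy in the gas phase. Next, set against B3LYP-D3(BJ)/def2-SVP, PBE0-D3(BJ)/def2-TZVP//B3LYP-D3(BJ)/def2-SVP raises the barrier, counted from the separated molecules, by 1.3 kcal/mol, both in electronic energy in the gas phase. Does a medium matter? For acetonitrile, going from the gas phase to the SMD (solvation model based on density) continuum model of acetonitrile at B3LYP-D3(BJ)/def2-SVP, in electronic energy, moves the barrier, counted from the separated molecules, by 0.1 kcal/mol, which counts as about the same. For toluene, going from the gas phase to the SMD (solvation model based on density) continuum model of toluene at B3LYP-D3(BJ)/def2-SVP, in electronic energy, moves the barrier, counted from the separated molecules, by 0.3 kcal/mol, which counts as about the same.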